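The forecaster pictured a thermal cycloaddition of a ketene and an aldehyde the moment it saw these two structures. Look at what you are given. Partner A is `O=[C:7]=[CH:2]F`, which bears C2 and C7, and partner B is `[O:9]=[CH:4]C1CC1`, which bears C4 and O9. Partner A carries a fluorine on C2, and C7 is its central carbon, with one double bond to oxygen and another to C2. Partner B carries a cyclopropyl group on C4, and C4 has a double bond to O9. Two bonds form, C2-C4 and C7-O9. C2-C7 drops to a single bond, and so does C4-O9. The drawn product is a four-membered lactone with the fluorine and the cyclopropyl group on neighbouring ring carbons.

Which atom goes for which? The forecaster reasoned that O9 would attack C7, the electrophilic centre of the ketene. It reasoned that the two cumulated double bonds would let the oxygen lone pair reach C7 with no geometric penalty. It thought that C2 would reach over to C4 only afterwards. The forecaster argued that the fluorine on C2 would make the ketene more electrophilic. It assumed that the cyclopropyl group would make O9 more nucleophilic.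

And the barrier? The forecaster reasoned that a plain aldehyde would be a poor nucleophile, and it thought that the barrier would reflect this.

What shape should the saddle point have, then? The forecaster expected C7-O9 to have come a good part of the way and C2-C4 to be still long. It judged that the geometry would lie between complex and product. It concluded that the transition state would be central.

Keep those items in mind, and take them one at a time. Begin with the optimised saddle point itself, which has a single imaginary frequency of 272i cm-1. Now the carbon-carbon bond. The structure has a C2-C4 distance of 2.46 Å at the transition state, and the forecast of 2.35 Å for C2-C4 is 0.11 Å shorter than the calculated value and counts as a hit. Next comes a C2-C4 distance of 1.54 Å at the product end of the path.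

What about the carbon-oxygen bond? Here you find a C7-O9 distance of 1.54 Å at the transition state. The forecast of 1.85 Å for C7-O9 is 0.31 Å longer than the calculated value. Next comes a C7-O9 distance of 1.37 Å at the product end of the path.

Lengths are one measure, and bond orders are another. By bond order is meant the Wiberg bond order in the IAO basis, by charge the IAO charge, at B3LYP-D3(BJ)/def2-SVP. For the two new bonds the calculation has a bond order of 0.29 for C2-C4 at the transition state and a bond order of 0.68 for C7-O9. The two double bonds of the partners show a bond order of 1.31 for C2-C7 and a bond order of 1.29 for C4-O9. How far has each new bond come? C2-C4 has covered 31% of the way to its product bond order, and C7-O9 has covered 62% of the way to its product bond order. On average the two forming bonds stand at 47% of their change in bond order.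

So where does this structure stand between the two ends of the path? The blind forecast that the transition state would be central holds: this is a central transition state. And how do the two new bonds compare? At the transition state, C7-O9 is further along than C2-C4, and along the path C7-O9 changes before C2-C4. Along the path the bonds change in one stage. What moves as the system crosses the saddle point? C2-C4 makes up 70% of the stretching of the two forming bonds in the imaginary mode, and C7-O9 makes up 30% of the stretching of the two forming bonds in the imaginary mode.

Turn now to the electrons. Which pair of frontier orbitals lies closer? The gap from the HOMO of partner A to the LUMO of partner B at B3LYP-D3(BJ)/def2-SVP, 5.9 eV, is larger than the gap from the HOMO of partner B to the LUMO of partner A at B3LYP-D3(BJ)/def2-SVP, 4.7 eV. As for the charge, partner A has taken up 0.18 e of charge at the transition state, and partner B has given up 0.18 e of charge at the transition state.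

Now the energies. The level is ωB97M-V/def2-TZVP//B3LYP-D3(BJ)/def2-SVP in the gas phase and the energies are given in free energy (harmonic, 1 atm), unless something else is named; a barrier is counted from the complex of the two partners. What do the partners pay to reach their shapes at the saddle point? The electronic distortion energy of partner A at B3LYP-D3(BJ)/def2-SVP in the gas phase, 27.5 kcal/mol, is larger than that of partner B, 8.4 kcal/mol. Against that stands an electronic interaction energy of -23.3 kcal/mol between the two distorted partners at the transition state at B3LYP-D3(BJ)/def2-SVP in the gas phase. For the step as a whole you get a -31.8 kcal/mol reaction energy in free energy (harmonic, 1 atm) between the minima at the two ends of the path at ωB97M-V/def2-TZVP//B3LYP-D3(BJ)/def2-SVP in the gas phase.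

That leaves the barrier from the complex, the item you have been waiting for. Keeping the structures of the saddle point and of the minima on both sides as B3LYP-D3(BJ)/def2-SVP gave them, the barrier in free energy (harmonic, 1 atm) above the complex of the two partners in the gas phase is 22.8 kcal/mol at B3LYP-D3(BJ)/def2-SVP, 23.5 kcal/mol at B3LYP/6-31G(d), 24.9 kcal/mol at M06-2X/def2-TZVP, 25.1 kcal/mol at ωB97X-D/def2-SVP and 25.4 kcal/mol at ωB97M-V/def2-TZVP. The blind forecast of 28.0 kcal/mol for the barrier in free energy (harmonic, 1 atm) above the complex of the two partners at ωB97M-V/def2-TZVP//B3LYP-D3(BJ)/def2-SVP in the gas phase lies 2.6 kcal/mol over the calculated value.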